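The case begins with what the drawing fixes. In `COC(=O)C[N+:6](=[CH2:7])[O-:2]`, N6 carries a methylene group that leads on to a methyl ester, C7 is a bare methylene end, and O2 holds the formal negative charge. In `FC(F)(F)C(F)(F)[CH:8]=[CH2:5]`, C8 bears the pentafluoroethyl group, and C5 is the methylene end of the double bond.

The step as drawn is `COC(=O)C[N+:6](=[CH2:7])[O-:2].FC(F)(F)C(F)(F)[CH:8]=[CH2:5]>>COC(=O)C[N:6]1[CH2:7][C@@H:8](C(F)(F)C(F)(F)F)[CH2:5][O:2]1`. C7-C8 and O2-C5 are the new bonds, and they close a ring of five atoms: N6, C7, C8, C5 and O2. C7-N6 and C8-C5 each drop to a single bond. The step drawn here, read from left to right, is a 1,3-dipolar cycloaddition of a nitrone to an alkene. The transition state treated in this discussion is the exo one.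

The forecaster judged the alkene to be mildly activated and the nitrone to be a simple one. From the structures one would expect the fluoroalkyl group to bring the barrier down a little, and the substitution at C8 should push it up slightly. The forecaster reasoned that a carbon-carbon pi bond and a carbon-nitrogen pi bond would give way to two sigma bonds. The step should therefore release energy, and the fluorinated group should do little to alter that.

What follows is electronic energy at ωB97M-V/def2-TZVP on geometries from B3LYP-D3(BJ)/def2-SVP in the gas phase, with each barrier counted from the separated molecules, wherever nothing else is named. The exo transition state carries a barrier that comes to 7.4 kcal/mol in electronic energy above the separated molecules at ωB97M-V/def2-TZVP//B3LYP-D3(BJ)/def2-SVP in the gas phase. The blind forecast of 13.0 kcal/mol for the barrier in electronic energy above the separated molecules at ωB97M-V/def2-TZVP//B3LYP-D3(BJ)/def2-SVP in the gas phase came out 5.6 kcal/mol too high.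

The same saddle point takes other values in other kinds of energy. Zero-point energy brings a barrier that comes to 8.9 kcal/mol in electronic energy with zero-point energy above the separated molecules at ωB97M-V/def2-TZVP//B3LYP-D3(BJ)/def2-SVP in the gas phase. Enthalpy gives a barrier that comes to 8.2 kcal/mol in enthalpy above the separated molecules at ωB97M-V/def2-TZVP//B3LYP-D3(BJ)/def2-SVP in the gas phase. Free energy, the next kind, gives a barrier that comes to 22.2 kcal/mol in free energy (harmonic, 1 atm) above the separated molecules at ωB97M-V/def2-TZVP//B3LYP-D3(BJ)/def2-SVP in the gas phase. The treatment of low modes after Grimme turns this into a barrier that comes to 23.1 kcal/mol in free energy (low modes after Grimme, 1 atm) above the separated molecules at ωB97M-V/def2-TZVP//B3LYP-D3(BJ)/def2-SVP in the gas phase.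

The standard state of a free energy for dissolved molecules is the fixed concentration, in place of a fixed pressure, to which every species is referred. Referred to it, the harmonic free energy shows a barrier that comes to 20.3 kcal/mol in free energy (harmonic, 1 M) above the separated molecules at ωB97M-V/def2-TZVP//B3LYP-D3(BJ)/def2-SVP in the gas phase. The version with Grimme's low modes shows a barrier that comes to 21.2 kcal/mol in free energy (low modes after Grimme, 1 M) above the separated molecules at ωB97M-V/def2-TZVP//B3LYP-D3(BJ)/def2-SVP in the gas phase.

From where is the barrier counted? Every figure so far takes the separated molecules as its zero. The complex of the two partners is the other starting point, and from it the calculation finds a barrier that comes to 12.9 kcal/mol in electronic energy above the complex of the two partners at ωB97M-V/def2-TZVP//B3LYP-D3(BJ)/def2-SVP in the gas phase. The same complex, in free energy, gives a barrier that comes to 16.5 kcal/mol in free energy (harmonic, 1 atm) above the complex of the two partners at ωB97M-V/def2-TZVP//B3LYP-D3(BJ)/def2-SVP in the gas phase.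

Last comes where the step leads. The path closes with a -32.2 kcal/mol reaction energy in electronic energy between the minima at the two ends of the path at ωB97M-V/def2-TZVP//B3LYP-D3(BJ)/def2-SVP in the gas phase. Beside it stands a -27.8 kcal/mol reaction energy in electronic energy between the minima at the two ends of the path at B3LYP-D3(BJ)/def2-SVP in the gas phase. The relaxed molecules yield a -38.4 kcal/mol reaction energy in electronic energy between the separate, relaxed molecules of the two sides at ωB97M-V/def2-TZVP//B3LYP-D3(BJ)/def2-SVP in the gas phase. The blind forecast of -30.0 kcal/mol for the reaction energy in electronic energy between the separate, relaxed molecules of the two sides at ωB97M-V/def2-TZVP//B3LYP-D3(BJ)/def2-SVP in the gas phase came out 8.4 kcal/mol too high.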